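How does `CCC[C@H]1CCC1=O` come apart into a ketene and ethylene: do both ring bonds go in one motion, or one after the other?

Let us start with what the drawing gives you. The reactant is a four-membered carbon ring that holds a ketone, with a propyl chain on the ring carbon next to the carbonyl group. With the labels it reads `CCC[C@H:7]1[CH2:3][CH2:2][C:6]1=O`. The carbonyl carbon is C6, and it keeps its oxygen in the product. Its ring neighbours are C7, which carries the propyl chain and one hydrogen, and C2, a methylene carbon. C3 is the remaining methylene carbon, bonded to C2 and to C7.

Now look at the other end of the reaction. The products are `CCC[CH:7]=[C:6]=O` and `[CH2:3]=[CH2:2]`. C7 keeps its propyl chain and its hydrogen and becomes the end of the ketene, with C6 as the middle carbon. C2 and C3 keep their hydrogens and leave as ethylene. Comparing the two ends, C7-C3 breaks and C2-C6 breaks, and these two bonds share no atom. C7-C6 rises to a double bond, and C3-C2 rises to a double bond. The stereocentre drawn at C7 is gone in the ketene.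

That leaves several questions open. Where on the path does the transition state lie? How high is it? How many stages does the path have? And do C7-C3 and C2-C6 change together, or one after the other?

To follow the two breaking bonds, we will use lengths and bond orders. Here, by bond order is meant the Wiberg bond order in the IAO basis. For the energies, the level is B3LYP-D3(BJ)/def2-SVP in the gas phase and the energies are given in electronic energy, unless something else is named; a barrier is counted from the minimum at the reactant end of the path.

Now walk along the path from the reactant end, keeping your eye on the two ring bonds that must break. 3% into the stretch of the path in which the bonds change, the electronic energy at B3LYP-D3(BJ)/def2-SVP in the gas phase stands at 23.1 kcal/mol above the minimum at the reactant end of the path; C7-C3 is 1.79 Å long (bond order 0.87), C2-C6 is 1.52 Å long (0.95).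

Next, look for the saddle point that separates the ring from the two fragments. The transition state lies at 64% of the stretch of the path in which the bonds change. Judged by how far the bond changes have come, the transition state is central. How many stages are there on the way from ring to fragments? The path has a single stage.

How high is that saddle point? The calculation puts it at a 50.8 kcal/mol barrier in electronic energy above the minimum at the reactant end of the path at B3LYP-D3(BJ)/def2-SVP in the gas phase. Beside it stands a 55.1 kcal/mol barrier in electronic energy above the minimum at the reactant end of the path at ωB97M-V/def2-TZVP//B3LYP-D3(BJ)/def2-SVP in the gas phase.

Past the saddle point, go back to the same two ring bonds, now on the way toward the ketene and ethylene. 75% into the stretch of the path in which the bonds change, the electronic energy at B3LYP-D3(BJ)/def2-SVP in the gas phase stands at 48.5 kcal/mol above the minimum at the reactant end of the path; C7-C3 is 2.65 Å long (bond order 0.12), C2-C6 is 2.00 Å long (0.33).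

Now return to your own question. Where along the path does each breaking bond reach the middle of its change? C7-C3 is half changed at 49% of the stretch of the path in which the bonds change, and C2-C6 is half changed at 67% of that stretch. As for the sequence, along the path C2-C6 lags behind C7-C3.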